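We start with the groups that flank each moving bond. In `O=C(CSc1n[n:8][c:4](-[c:1]2[cH:7]ccc[c:6]2[F:2])[n:9]1-[c:3]1c(OC)cccc1)Nc1ccccc1`, molecule A, C4-C1 joins a triazole ring to a fluorinated phenyl ring, and in `[c:10]1(cc(c(F)cc1)Cl)-[c:12]1[n:16](-[c:13]2[c:11](F)c(Cl)cc[cH:15]2)[c:17](nc1C(O)=O)[CH:18]1CCCCC1`, molecule B, N16-C13 joins an imidazole ring to a phenyl ring carrying fluorine and chlorine. The neural network potential OrbMol v2 supplied structures and energies. We mark the neighbours atom by atom on the board. Next to the axis of molecule A, N9 bears an aryl ring, N8 is bare, C6 bears a fluorine and C7 bears a hydrogen. Around N16-C13 of molecule B, C12 bears an aryl ring, C17 bears a branched alkyl carbon, C15 bears a hydrogen and C11 bears a fluorine. We note what the drawings share: an azole meets a benzene ring, and that benzene ring has a fluorine on one flank of the bond and a hydrogen on the other. We also note what differs: the axis of molecule A runs from carbon to carbon and the axis of molecule B from nitrogen to carbon, and the azole of molecule B has a substituent on each flank, where the azole of molecule A has one. In each the step is the passage of two joined aromatic rings through one plane. We walk molecule A through first, with a methoxy group sitting on the ring carbon beside C3. In the flat form of molecule A N9 lines up with C7, and N8 with C6. At the transition state the angle between the two ring planes of molecule A comes to 3°; it is about 55° before the turn and about 55° after the turn. Where N9 of molecule A passes C7, C3···H7 closes to 2.32 Å in the transition structure. On the edge where N8 of molecule A faces C6, the closest contact at the saddle point is N8···F2 at 2.64 Å. C4-C1 of molecule A stays at 1.47 Å throughout. Now we walk molecule B through, with a cyclohexane ring on C17 and a carboxylic acid on the imidazole carbon beside C12. Going through the plane brings C17 of molecule B past C15 and C12 past C11. At the saddle point the angle between the two ring planes of molecule B comes to 7°; it is about 70° before the turn and about 80° after the turn. Where C17 of molecule B passes C15, H18···H15 closes to 1.76 Å in the transition structure. The group joined through C12-C10 of molecule B turns as well. We turn to the energies. The measure is gas-phase electronic energy, from the first minimum. We write a 4.1 kcal/mol barrier for molecule A and a 27.1 kcal/mol barrier for molecule B on the board. Each barrier comes from one starting conformer only. End minus start of molecule A is 0.7 kcal/mol, too little to call one the lower. The end of molecule B lies 1.6 kcal/mol above the start. The potential mimics ωB97M-V with def2-TZVPD. We add a line about the search beside each drawing. Each molecule has a single located saddle point here, and more may exist. We put the figures side by side and subtract. From molecule A to molecule B the barrier goes up by 23.0 kcal/mol. We look back at both drawings, at the cyclohexane, the carboxylic acid and the methoxy group. These are different molecules, so a gap in barrier need not come from the axis alone.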